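`Cl[C:6]1=[CH:3]C[CH:5]=[CH:7]1.O=C[CH:9]=[CH2:4]`

Let us start with the bonds. C3-C9 forms and C5-C4 forms; these two new bonds join the chlorinated diene `Cl[C:6]1=[CH:3]C[CH:5]=[CH:7]1` to the alkene end of `[CH2:4]=[CH:9]C=O`. Within the diene, C3-C6 drops to a single bond and C7-C5 drops to a single bond, while C6-C7 rises to a double bond. In the other molecule, C9-C4 drops to a single bond. With labels, the whole step is `Cl[C:6]1=[CH:3]C[CH:5]=[CH:7]1.O=C[CH:9]=[CH2:4]>>O=C[C@H:9]1[C@@H:3]2C[C@@H:5]([CH:7]=[C:6]2Cl)[CH2:4]1`.

What do the drawings tell us? The chlorine stands on C6, next to C3. The aldehyde group stands on C9, and C4 is the methylene end. In the product `O=C[C@@H:9]1[CH2:4][C@@H:5]2[CH:7]=[C:6](Cl)[C@H:3]1C2` the chlorine is still on C6, now at the remaining double bond, and C9, which carries the aldehyde group, is bonded to C3. At the saddle point the reacting atoms form a ring of six atoms; its shape is endo, with the enal s-cis.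

Now we need an energy, and with it a convention: what follows is electronic energy at B3LYP-D3(BJ)/def2-SVP in the gas phase wherever nothing else is named, with each barrier counted from the separated molecules. The geometries come from that level too, and each further level is a single point on them.

How high is the climb from the two free molecules, and how does that number depend on the level we name with it? Those are the questions we put on the board.

For the barriers, on the geometries optimised at B3LYP-D3(BJ)/def2-SVP, the saddle point's and those of the minima on both sides, the barrier in electronic energy above the separated molecules in the gas phase comes to 7.0 kcal/mol at B3LYP-D3(BJ)/def2-SVP, 10.7 kcal/mol at M06-2X/6-311+G(d,p), 13.4 kcal/mol at ωB97M-V/def2-TZVP and 15.3 kcal/mol at ωB97X-D/def2-TZVP.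

Next, the reaction energies. At the geometry's own level we have a reaction energy in electronic energy between the separate, relaxed molecules of the two sides at B3LYP-D3(BJ)/def2-SVP in the gas phase that comes to -27.8 kcal/mol. The second level on our board gives a reaction energy in electronic energy between the separate, relaxed molecules of the two sides at M06-2X/6-311+G(d,p)//B3LYP-D3(BJ)/def2-SVP in the gas phase that comes to -29.1 kcal/mol. Then comes a reaction energy in electronic energy between the separate, relaxed molecules of the two sides at ωB97M-V/def2-TZVP//B3LYP-D3(BJ)/def2-SVP in the gas phase that comes to -29.3 kcal/mol. The remaining level yields a reaction energy in electronic energy between the separate, relaxed molecules of the two sides at ωB97X-D/def2-TZVP//B3LYP-D3(BJ)/def2-SVP in the gas phase that comes to -27.4 kcal/mol.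

Only now do we write the shifts of the barrier against the geometry's own level, keeping the levels in the same order. Going from B3LYP-D3(BJ)/def2-SVP to M06-2X/6-311+G(d,p)//B3LYP-D3(BJ)/def2-SVP, in electronic energy in the gas phase, raises the barrier, counted from the separated molecules, by 3.7 kcal/mol. Going from B3LYP-D3(BJ)/def2-SVP to ωB97M-V/def2-TZVP//B3LYP-D3(BJ)/def2-SVP, in electronic energy in the gas phase, raises the barrier, counted from the separated molecules, by 6.4 kcal/mol. And to close the column, going from B3LYP-D3(BJ)/def2-SVP to ωB97X-D/def2-TZVP//B3LYP-D3(BJ)/def2-SVP, in electronic energy in the gas phase, raises the barrier, counted from the separated molecules, by 8.3 kcal/mol.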